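`C/[CH:7]=[CH:6]/[CH:8]=[CH2:9].O=C1C[C:5](=[CH2:4])C(=O)O1`

The question is what replacing the methyl group on C7 by a methoxy group does to the barrier of this exo cycloaddition, and what differs at its transition state. The methyl member is drawn as `C/[CH:7]=[CH:6]/[CH:8]=[CH2:9].O=C1C[C:5](=[CH2:4])C(=O)O1>>C[C@H:7]1[CH:6]=[CH:8][CH2:9][C@@:5]2(CC(=O)OC2=O)[CH2:4]1`, and the methoxy member takes the diene `[CH2:9]=[CH:8]/[CH:6]=[CH:7]/OC` in its place. C7 is a terminal carbon of the diene and carries the varied group, so the change sits directly on an atom that gains a bond. C9, the other terminus, is a bare methylene end. On the partner, C5 is a ring carbon of the five-membered anhydride, joined to one carbonyl carbon and to a ring methylene, and C4 is the methylene end drawn outside that ring. Two bonds form, C9-C5 and C7-C4, and they close a new six-membered ring. C8-C6 rises to a double bond, and C9-C8, C6-C7 and C5-C4 drop to single bonds.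

From these structures the forecaster reasoned that the oxygen of the methoxy group would push electron density onto the diene. It expected that push to strengthen the bonding to the anhydride partner. The forecaster thought a methyl group would donate only weakly. It expected the methoxy member to have the lower barrier, and it guessed a size for the gap.

What follows is electronic energy at ωB97M-V/def2-TZVP on geometries from B3LYP-D3(BJ)/def2-SVP in the gas phase wherever nothing else is named, with each barrier counted from the separated molecules. The blind forecast that the methoxy member would have the lower barrier does not hold: the barrier in electronic energy above the separated molecules at ωB97M-V/def2-TZVP//B3LYP-D3(BJ)/def2-SVP in the gas phase for the methoxy member, 17.7 kcal/mol, is higher than that for the methyl member, 16.3 kcal/mol. As for the margin between the members, the blind forecast of 2.5 kcal/mol for the gap by which the methoxy member would lie below the other, both barriers taken in electronic energy above the separated molecules at ωB97M-V/def2-TZVP//B3LYP-D3(BJ)/def2-SVP in the gas phase, came out 3.9 kcal/mol too large. Read from one member to the other, the barrier in electronic energy above the separated molecules at ωB97M-V/def2-TZVP//B3LYP-D3(BJ)/def2-SVP in the gas phase of the methoxy member lies 1.4 kcal/mol above that of the methyl member.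

Now the transition states, both exo, where the reacting atoms form a ring of six atoms. The group stands on C7. The next bond to ask about is C7-C4. The optimised structures have a C7-C4 distance of 2.10 Å at the transition state of the methyl member and a C7-C4 distance of 2.13 Å at the transition state of the methoxy member. Then comes the other end of the diene, where the methylene carbon C9 meets C5. Here C9-C5 at the transition state of the methyl member, 2.43 Å, is longer than that bond at the transition state of the methoxy member, 2.34 Å. Within each member the two forming bonds can be set against each other: C9-C5 at the transition state of the methyl member, 2.43 Å, is longer than C7-C4, 2.10 Å, and C9-C5 at the transition state of the methoxy member, 2.34 Å, is longer than C7-C4, 2.13 Å.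

For the next comparison, by bond order is meant the Wiberg bond order in the IAO basis, at B3LYP-D3(BJ)/def2-SVP. The mean share of their change in bond order that the two forming bonds have made at the transition state of the methyl member, 36%, and that at the transition state of the methoxy member, 36%, are about the same. At the transition state of the methyl member, C9-C5 is less advanced than C7-C4. Evenness comes next: the synchronicity at the transition state of the methoxy member, 0.86, is larger than that at the transition state of the methyl member, 0.77. On the position along the path, the transition state is early in both members.

The two products stand at the end of the step: the reaction energy in electronic energy between the separate, relaxed molecules of the two sides at ωB97M-V/def2-TZVP//B3LYP-D3(BJ)/def2-SVP in the gas phase for the methyl member, -45.0 kcal/mol, is lower than that for the methoxy member, -43.2 kcal/mol. A second pair of barriers stands beside the first: the barrier in electronic energy above the separated molecules at B3LYP-D3(BJ)/def2-SVP in the gas phase for the methyl member, 9.9 kcal/mol, is lower than that for the methoxy member, 11.4 kcal/mol.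

And the C9-C5 distance at the transition state, does it go along with the barrier in this pair?

In this pair the lower barrier in electronic energy above the separated molecules at ωB97M-V/def2-TZVP//B3LYP-D3(BJ)/def2-SVP in the gas phase goes with the longer C9-C5 distance at the transition state.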